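The forecaster thought at once of a hydrogen handed round a ring of six atoms. The reactant is `C1C[CH2:2][O:7][CH2:3][CH:9]=[CH:8]1`, a seven-membered ring holding one oxygen and one carbon-carbon double bond, and the product is `C(C[CH:2]=[O:7])[CH2:8][CH:9]=[CH2:3]`, an open chain with an aldehyde at one terminus and a vinyl group at the other. Reading the two drawings side by side, C2-H2 breaks, C8-H2 forms, and O7-C3 breaks, which opens the ring. C2-O7 rises to a double bond, C3-C9 rises to a double bond, and C9-C8 drops to a single bond. The six atoms H2, C2, O7, C3, C9 and C8 make up the ring of reacting atoms at the transition state.

The forecaster reasoned that every bond change would happen in one cyclic transition state, so the hydrogen should be roughly shared between its two carbons. It reasoned that the oxygen lone pairs should steady the positive character expected on C2, and that the allyl part should spread out the negative character expected there. To the forecaster this would ease the step somewhat. The forecaster argued that giving up a carbon-hydrogen bond and a carbon-oxygen bond at once in a neutral molecule with no catalyst should nonetheless be costly, and its barrier guess was pitched on that reasoning. The forecaster judged that ring opening and the trade of a carbon-oxygen single bond for a carbonyl should leave the two sides close in energy, so the transition state was expected to be central. It thought that H2 would sit a little closer to C2 than to C8, since the carbon-oxygen cleavage was expected to be less far along than the hydrogen transfer.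

The saddle point and the energies at ωB97X-D3/def2-TZVP are those of the data set of Grambow, Pattanaik and Green: electronic energies with zero-point energy in the gas phase, each side as the set optimised it. The set checked that the motion of the imaginary mode fits the bonds that change and reports no path followed down from the saddle point. Bond orders (Wiberg, IAO basis) and IAO charges are ours, at B3LYP-D3(BJ)/def2-SVP on the set's geometries, as is any energy named at that level.

The hydrogen comes up for inspection at the saddle point, where the calculation gives C2-H2 measuring 1.33 Å at the transition state and C8-H2 measuring 1.40 Å. For reference, the calculation gives C2-H2 measuring 1.09 Å in the reactant, and it gives C8-H2 measuring 1.10 Å in the product. On how much of its change each of these two bonds shows: C2-H2 has made 49% of its change in bond order at the transition state, and C8-H2 has made 44% of its change in bond order. The ring-opening bond is the next thing to look at. The calculation gives O7-C3 measuring 1.41 Å in the reactant, and beside it O7-C3 measuring 1.93 Å at the transition state. In bond-order terms, O7-C3 has made 55% of its change in bond order. By this measure, the guess that the carbon-oxygen cleavage would be less far along than the hydrogen transfer does not hold. Over the whole set, on average the three forming and breaking bonds stand at 49% of their change in bond order.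

Now the energies. The calculation gives a barrier above the reactant that comes to 53.9 kcal/mol. Between the ring ether and the open aldehyde it gives a -3.6 kcal/mol reaction energy. For the back reaction it gives a reverse barrier above the product that comes to 57.5 kcal/mol.

Item by item, then. On the bond that H2 gives up: the blind forecast of 1.33 Å for C2-H2 at the transition state came out exactly right, which counts as a hit. On the bond that H2 makes: the forecast of 1.43 Å for C8-H2 came out 0.03 Å too long, which counts as a hit. On the look of the saddle point: the blind forecast that the transition state would be central holds: this is a central transition state. On the height of the climb: the blind forecast of 42.0 kcal/mol for the barrier came out 11.9 kcal/mol too low.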